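Question: which bonds have to be made and broken in `Clc1ccc(/[CH:8]=[CH:6]\[CH2:2][SiH3:3])cc1>>Clc1ccc([C@@H:8]([SiH3:3])[CH:6]=[CH2:2])cc1`, and what does the barrier of this step come to?

As drawn, from left to right, this step is a 1,3-silyl shift of an allylsilane.

Si3-C8 is the bond to be made and Si3-C2 the bond to be broken. The reactant is a neutral open-chain molecule with a three-carbon chain, C2, C6 and C8, on a benzene ring. C8 is the chain atom joined directly to the ring, and it bears one hydrogen. C6 bears one hydrogen and is joined to C8 by the drawn double bond. C2 is a methylene carbon, joined to C6 by a single bond and carrying the silyl group. Across the double bond, the ring on C8 and C2 on C6 stand cis. Si3 carries three hydrogens and has C2 as its one carbon neighbour. The ring carries a chlorine atom para to the chain, and this chlorine and the ring's own bonds stay as drawn on both sides. Si3 leaves C2 and forms a new bond to C8, C2-C6 rises to a double bond, and C6-C8 drops to a single bond. Every hydrogen stays on its atom. The product has a new terminal double bond between C6 and the methylene end C2, and C8 now bears the ring, one hydrogen, Si3 and C6. These four different groups make C8 a stereocentre, drawn with one configuration.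

Counted from the reactant at its lowest located minimum: electronic energies, gas phase, geometries from B3LYP-D3(BJ)/def2-SVP throughout. This step's barrier reads 49.5 kcal/mol at B3LYP/def2-SVP and 48.4 kcal/mol at B3LYP-D3(BJ)/def2-SVP, a move by -1.1 kcal/mol. That move has a median of -1.6 kcal/mol in its class (135 steps computed alike) and runs from -2.6 kcal/mol to -0.4 kcal/mol in eight of ten: this step lies inside that span. In eight of ten or more of these steps the class's median, added to the barrier at B3LYP/def2-SVP, gave the barrier at B3LYP-D3(BJ)/def2-SVP to within 1.2 kcal/mol: on a next step of the class computed alike allow for that much. This step's own sum, 47.9 kcal/mol, misses its barrier at B3LYP-D3(BJ)/def2-SVP by 0.5 kcal/mol: within the allowance; with nothing added the two barriers lie 1.1 kcal/mol apart; this step is one of the 135 steps counted.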